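`C[B:9](C)[O:3][C:6](c1ccncc1)=[CH2:7].[CH2:5]=[O:2]>>C[B:9](C)[O:2][CH2:5][CH2:7][C:6](c1ccncc1)=[O:3]`

`C[B:9](C)[O:3][C:6](c1ccccc1)=[CH2:7].[CH2:5]=[O:2]>>C[B:9](C)[O:2][CH2:5][CH2:7][C:6](c1ccccc1)=[O:3]`

The two reactions shown share their class: either one, taken from left to right as drawn, is an aldol addition of a boron enolate to an aldehyde over a ring of six in which boron passes from the enolate's oxygen to the aldehyde's.

The single change between the two structures is the group on C6: a 4-pyridyl ring in the 4-pyridyl member, a phenyl ring in the phenyl member. The 4-pyridyl group has its ring nitrogen para to the ring carbon joined to C6; the phenyl group has a carbon with its hydrogen at that position. Each left-hand side holds two separate molecules. One is the boron enolate: C6 carries the ring, a double bond to the methylene carbon C7, and the oxygen O3, and O3 carries B9 with its two methyl groups. The other is formaldehyde, with C5 double-bonded to O2. Each right-hand side holds one open-chain molecule, running from B9 through O2, C5 and C7 to C6, a ketone carbon bearing O3. The bonds new on the right are C7-C5 and B9-O2. O3-B9 is gone. C6-O3 rises to a double bond, and C7-C6 and O2-C5 each drop to a single bond. On both sides the changed group sits directly on C6, an atom whose bonds change.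

The level B3LYP-D3(BJ)/def2-SVP and electronic energy are common to the four reaction energies; two reaction energies within 1.0 kcal/mol of each other are too close to call; otherwise the more negative one is named as the lower; the structures of reactants and products were optimised once, in the gas phase, and both media use them; one definition serves both members: right-hand side less left-hand side, taken between the separate, relaxed molecules of the two sides.

The reaction energies in the gas phase are -35.5 kcal/mol (the 4-pyridyl member) and -37.1 kcal/mol (the phenyl member): the phenyl member is lower in reaction energy by 1.6 kcal/mol.

In a conductor-like polarizable continuum model of acetonitrile the reaction energy of the 4-pyridyl member is -34.5 kcal/mol and that of the phenyl member -36.4 kcal/mol; the phenyl member's reaction energy is the lower of the two, by 1.9 kcal/mol.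

Run the phenyl member's reaction forwards and the 4-pyridyl member's backwards, on paper: the energy of that exchange is the phenyl member's reaction energy less the 4-pyridyl member's.

On going from the gas phase to the conductor-like model of acetonitrile the reaction energy of the 4-pyridyl member shifts by +1.0 kcal/mol, the one of the phenyl member by +0.7 kcal/mol; the difference reads -1.6 kcal/mol in the gas phase and -1.9 kcal/mol in the conductor-like model of acetonitrile and so changes by 0.3 kcal/mol.

For this class the count runs over 43 pairs, which draw on 38 reactions: a pair's difference changes by a median of 0.5 kcal/mol, against 0.8 kcal/mol for a reaction energy alone, both as sizes; in eight pairs out of ten the change is 1.0 kcal/mol or less; of 29 pairs with a lower member in the gas phase, that member is still the lower in the conductor-like model of acetonitrile in 27, the other one in none, and the call is too close in 2; the pairs counted for the class include this pair.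

On a further pair from this class, estimate the difference in the conductor-like model of acetonitrile by the one in the gas phase; eight times out of ten the two lie within 1.0 kcal/mol; of the 29 ranked pairs the ranking survives in 27; one reaction energy alone shifts by 0.8 kcal/mol in the median, more than the 0.5 kcal/mol of a difference but short of double; the 1.0 kcal/mol reflects how the differences scatter, not how accurate the continuum model is.

In this pair the difference changes by 0.3 kcal/mol, within the rule's 1.0 kcal/mol; in the gas phase as in the conductor-like model of acetonitrile, the lower reaction energy belongs to the phenyl member.

How often such an estimate holds was counted on some computed cases of the class; for further cases it may hold less often.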